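`Br[C:4]#[N+:9][O-:8].CC(C)(C)C(=O)[CH:7]=[CH2:2]`

Five atoms carry the whole event: C2, C7, O8, N9 and C4 form the ring in which the bonds change. The first molecule, `Br[C:4]#[N+:9][O-:8]`, brings C4, N9 and O8 in a row, with bromine on C4 and a formal negative charge on O8. The second, `CC(C)(C)C(=O)[CH:7]=[CH2:2]`, brings the methylene end C2 and its neighbour C7, which bears the ketone group. C4-C2 forms and O8-C7 forms, and the product `CC(C)(C)C(=O)[C@@H:7]1[O:8][N:9]=[C:4](Br)[CH2:2]1` is a ring of five atoms as drawn.

How high is the saddle point between them? Before any number can answer, a sceptic has to ask what is being counted, and from where. The convention is this: barriers are counted from the separated molecules; unless something else is named they are given in electronic energy, in the gas phase, at ωB97M-V/def2-TZVP//B3LYP-D3(BJ)/def2-SVP. On that footing the climb comes out as a 6.6 kcal/mol barrier in electronic energy above the separated molecules at ωB97M-V/def2-TZVP//B3LYP-D3(BJ)/def2-SVP in the gas phase.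

Is that the whole answer? The molecules vibrate even at rest, and the next thing to know is what the zero-point energy does: going from electronic energy to electronic energy with zero-point energy at B3LYP-D3(BJ)/def2-SVP in the gas phase moves the barrier, counted from the separated molecules, by 1.0 kcal/mol, which counts as about the same. What does the thermal content bring? Here going from electronic energy to enthalpy at B3LYP-D3(BJ)/def2-SVP in the gas phase moves the barrier, counted from the separated molecules, by 0.1 kcal/mol, which counts as about the same.

Then comes the quantity that a rate depends on. The free energy of activation is the difference in free energy between the transition state and the starting molecules, enthalpy and entropy both included, at a stated temperature and standard state. For this step, going from electronic energy to free energy (harmonic, 1 atm) at B3LYP-D3(BJ)/def2-SVP in the gas phase raises the barrier, counted from the separated molecules, by 13.1 kcal/mol. The calculation then arrives at a 19.7 kcal/mol barrier in free energy (harmonic, 1 atm) above the separated molecules at ωB97M-V/def2-TZVP//B3LYP-D3(BJ)/def2-SVP in the gas phase.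

How much rests on the softest vibrations, which the harmonic formula handles poorly? With them treated separately, the same saddle point has a 20.1 kcal/mol barrier in free energy (low modes after Grimme, 1 atm) above the separated molecules at ωB97M-V/def2-TZVP//B3LYP-D3(BJ)/def2-SVP in the gas phase.

One question remains: at which standard state are the two molecules counted? Keeping the harmonic treatment and changing only that choice, the computed result is a 17.8 kcal/mol barrier in free energy (harmonic, 1 M) above the separated molecules at ωB97M-V/def2-TZVP//B3LYP-D3(BJ)/def2-SVP in the gas phase.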